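`CO[c:6]1o[cH:5][cH:4][cH:7]1.Fc1cc(F)cc(C[CH:1]=[O:2])c1`

Ring first: six reacting atoms close up at the transition state, C6, C7, C4 and C5 from the furan ring, C1 and O2 from the aldehyde. The reaction as drawn, with the 3,5-difluorophenyl group on board: `CO[c:6]1o[cH:5][cH:4][cH:7]1.Fc1cc(F)cc(C[CH:1]=[O:2])c1>>CO[C@@:6]12O[C@@H:5]([CH:4]=[CH:7]1)[O:2][C@@H:1]2Cc1cc(F)cc(F)c1`. Two bonds form, C6-C1 and C5-O2. C7-C4 rises to a double bond, C6-C7 and C4-C5 each drop to a single bond, and C1-O2 drops to a single bond.

Now the one change. The furan partner `COc1ccco1` stays put. The aldehyde is either `[O:2]=[CH:1]Cc1cc(F)cc(F)c1` or `[O:2]=[CH:1]Cc1ccoc1`, a 3,5-difluorophenyl or a 3-furyl group on the methylene carbon bonded to C1. That methylene carbon gains and loses no bond, and it separates the varied ring from C1.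

Questions for later me: what does the swap do to the barrier? What happens at C6-C1 and C5-O2 in each transition state? Where does each reaction end?

Convention, once: energies are given in electronic energy at ωB97M-V/def2-TZVP//B3LYP-D3(BJ)/def2-SVP in the gas phase and a barrier is counted from the separated molecules, unless something else is named. On the barrier, from the 3-furyl member to the 3,5-difluorophenyl member the barrier in electronic energy above the separated molecules at ωB97M-V/def2-TZVP//B3LYP-D3(BJ)/def2-SVP in the gas phase goes down by 2.5 kcal/mol, from 24.9 kcal/mol to 22.4 kcal/mol.

On to the transition states, exo for each member. The bond orders are of Wiberg's kind, in the IAO basis, at B3LYP-D3(BJ)/def2-SVP. C1 is the reacting atom bonded to the methylene carbon carrying the group. Start with C6-C1, then C5-O2: how long is each, and how much of its change in bond order has it made? In the calculation, the two members are about the same in the C6-C1 distance, the C5-O2 distance, the share of its change in bond order that C6-C1 has made and the share of its change in bond order that C5-O2 has made, all at the transition state.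

Which of the two new bonds has come further within each member? C6-C1 is further along than C5-O2 at the transition state of the 3,5-difluorophenyl member, and at the transition state of the 3-furyl member, C5-O2 is less advanced than C6-C1. As for the position on the path, the transition state is central in both members.

Now the far end of the reaction, the bicyclic product. Here the reaction energy in electronic energy between the separate, relaxed molecules of the two sides at ωB97M-V/def2-TZVP//B3LYP-D3(BJ)/def2-SVP in the gas phase for the 3,5-difluorophenyl member, -4.1 kcal/mol, is lower than that for the 3-furyl member, -2.3 kcal/mol.

Last, the pair of barriers from the method that produced the geometries: the barrier in electronic energy above the separated molecules at B3LYP-D3(BJ)/def2-SVP in the gas phase for the 3,5-difluorophenyl member, 19.3 kcal/mol, is lower than that for the 3-furyl member, 22.4 kcal/mol.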